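At the saddle point of the step `C[C:4]#[N+:8][O-:5].CO[C@@H](C)[CH:3]=[O:7]>>CO[C@@H](C)[C@H:3]1[O:5][N:8]=[C:4](C)[O:7]1`, the reacting atoms form a ring of five atoms: C4, N8, O5, C3 and O7. As drawn, from left to right, this step is a 1,3-dipolar cycloaddition of a nitrile oxide to a carbonyl group.

The structures give the starting point for this case. In `C[C:4]#[N+:8][O-:5]`, C4 carries a methyl group and is triply bonded to N8, which bears the positive formal charge; O5, bonded to N8, bears the negative one. In `CO[C@@H](C)[CH:3]=[O:7]`, C3 carries a hydrogen and is doubly bonded to O7, and its remaining neighbour is a carbon with a methoxy group and a methyl group. Two bonds must form: C4-O7 and O5-C3. O7-C3 drops to a single bond. C4-N8 is drawn triple on the left and double on the right. In the product `CO[C@@H](C)[C@H:3]1[O:5][N:8]=[C:4](C)[O:7]1`, C3 carries both O5 and O7, while C4 is bonded to O7 and N8 and keeps its methyl group.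

The saddle point and the minima on both sides were optimised at B3LYP-D3(BJ)/def2-SVP, and every other level in this discussion is a single point on those structures. How high is the barrier at the geometry's own level? What does each of the other levels give for this one saddle point? And how far does each stand from the first value?

For the energies, the level is B3LYP-D3(BJ)/def2-SVP in the gas phase and the energies are given in electronic energy, unless something else is named; a barrier is counted from the separated molecules. The geometry's own level gives an 8.1 kcal/mol barrier in electronic energy above the separated molecules at B3LYP-D3(BJ)/def2-SVP in the gas phase. A single point with another basis set yields a 6.4 kcal/mol barrier in electronic energy above the separated molecules at B3LYP-D3(BJ)/6-31G(d)//B3LYP-D3(BJ)/def2-SVP in the gas phase. Keeping that basis set and taking another functional, the calculation arrives at a 9.8 kcal/mol barrier in electronic energy above the separated molecules at M06-2X/6-31G(d)//B3LYP-D3(BJ)/def2-SVP in the gas phase.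

Now the energy of the whole step, from the two reactants to the product. The geometry's own level puts it at a -36.0 kcal/mol reaction energy in electronic energy between the separate, relaxed molecules of the two sides at B3LYP-D3(BJ)/def2-SVP in the gas phase. The first single point yields a -39.9 kcal/mol reaction energy in electronic energy between the separate, relaxed molecules of the two sides at B3LYP-D3(BJ)/6-31G(d)//B3LYP-D3(BJ)/def2-SVP in the gas phase. The second comes to a -47.1 kcal/mol reaction energy in electronic energy between the separate, relaxed molecules of the two sides at M06-2X/6-31G(d)//B3LYP-D3(BJ)/def2-SVP in the gas phase.

What remains is the size of each shift in the barrier, taken in the same order of levels. Set against B3LYP-D3(BJ)/def2-SVP, B3LYP-D3(BJ)/6-31G(d)//B3LYP-D3(BJ)/def2-SVP lowers the barrier, counted from the separated molecules, by 1.7 kcal/mol, both in electronic energy in the gas phase. Turning to the second single point, set against B3LYP-D3(BJ)/def2-SVP, M06-2X/6-31G(d)//B3LYP-D3(BJ)/def2-SVP raises the barrier, counted from the separated molecules, by 1.7 kcal/mol, both in electronic energy in the gas phase. Outside that comparison, ωB97M-V/def2-TZVP, which benchmarks usually find more accurate, gives this step a reaction energy of -42.8 kcal/mol on the same geometries.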